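I take the drawing as it stands: `OC[C@H]1O[C@H]([C@H](O[C@H]2[C@H](O)[C@@H]([C@H]([C@@H](C)S2)O)O)[C@H]([C@H]1O)O)OC[CH:9]=[CH2:4].C1CCCC([C:6]#[N+:1][O-:5])C1>>O[C@H]1[C@@H](O)[C@@H](CO)O[C@@H](OC[C@@H:9]2[CH2:4][C:6](=[N:1][O:5]2)C2CCCCC2)[C@@H]1O[C@@H]1S[C@H](C)[C@@H]([C@@H](O)[C@H]1O)O`.

The forecaster reasoned that the alkene was unactivated, with only an alkoxymethyl group on it. The forecaster had the drawings, the changing bonds, the method and the questions, and no number. I read the labels now. C4 is the terminal methylene carbon and C9 is its alkene neighbour. C6 carries the cyclohexyl ring, and O5 is the oxygen on N1. C4-C6 and C9-O5 form. The product holds a new five-membered ring.

Back to the forecast. The reacting core should behave like a plain alkyl nitrile oxide adding to a plain terminal alkene. The forecaster argued that the cost would come mainly from bending the linear dipole at C6 and from distorting the alkene. The cyclohexyl group was expected to add little at C6. The forecaster reasoned that the barrier was counted from separated molecules, so the large sugar substrate should matter. Its hydroxyl groups might reach O5 or the nitrogen. Contact between the cyclohexyl ring and the disaccharide should also help the transition state. The forecaster concluded that these contacts would bring the barrier below that of the plain core.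

Now the two lengths. The forecaster pictured an early transition state for so exothermic a step. The forecaster thought both new bonds would form in one step at unequal rates. The forecaster reasoned that the carbon-carbon bond would form faster than the carbon-oxygen bond. The carbon-oxygen bond should be the longer of the two despite oxygen's smaller size. The substituent at C9 should further discourage early bonding there.

I turn to the calculation. The drawing shows a cycloaddition of a nitrile oxide to a terminal alkene. OrbMol v2 (a neural network potential) produced both geometries and energies. The potential approximates ωB97M-V/def2-TZVPD. A small network trained on related steps at the potential's target DFT level corrected geometries and energies alike. Gas-phase electronic energy is meant, counted from the isolated molecules.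

I commit to the height. The calculation gives a 10.9 kcal/mol barrier. The blind forecast of 8.0 kcal/mol for the barrier proved 2.9 kcal/mol too low. A single initial conformer lies behind the barrier.

For the whole step I read a -49.9 kcal/mol reaction energy between the separated, relaxed molecules of both sides.

I look at the product side next. It has C4-C6 of length 1.51 Å in the path's last minimum and C9-O5 measuring 1.44 Å at the path's end.

Then the saddle point. GFN2-xTB supplied the Wiberg bond orders and the charges. The old bonds stand at a bond order of 1.69 for C4-C9 at the saddle point, a bond order of 2.11 for C6-N1 and a bond order of 1.36 for N1-O5. The new bonds carry a bond order of 0.27 for C4-C6 and a bond order of 0.19 for C9-O5.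

Now the carbon-carbon distance. The computed structure has C4-C6 at 2.15 Å at the saddle. The guess of 2.24 Å for C4-C6 turned out 0.09 Å too long.

I move to the carbon-oxygen distance. The computed saddle point shows C9-O5 at 2.28 Å in the transition structure. The guess of 2.42 Å for C9-O5 lay 0.14 Å too long.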